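What has to be known before anything is claimed about this hydrogen shift? Start at the reactant end, with the molecule as it is drawn: `C[CH2:3]/[C:7](N)=[NH+]\[CH-:4]O`. C3 is a methylene carbon that carries a methyl group and the hydrogen H3. C3 is bonded to C7, and C7 bears an amino group and is drawn with a double bond to a protonated, positively charged nitrogen. That nitrogen is in turn bonded to C4, a carbon with a formal negative charge, one hydrogen and a hydroxyl group.

The product is `C/[CH:3]=[C:7](/N)N[CH2:4]O`. Reading one drawing against the other gives the list of changes. C3-H3 breaks. C4-H3 forms. C7-C3 rises to a double bond, the double bond from C7 to the nitrogen drops to a single bond, and both formal charges are gone. The atoms C3, C7, the nitrogen, C4 and H3 make up a ring of five atoms at the transition state.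

The drawings leave several things open. How high does the energy go while H3 passes across? Where on the way does the highest point lie? Do the two bonds to H3 change in one motion or in sequence? And where does the energy stand once H3 has arrived at C4?

None of these can be answered until the terms are fixed. For the energies, the level is B3LYP-D3(BJ)/def2-SVP in the gas phase and the energies are given in electronic energy, unless something else is named; a barrier is counted from the minimum at the reactant end of the path. For the bonds, by bond order is meant the Wiberg bond order in the IAO basis, by charge the IAO charge.

Now along the path. The thing to look at is H3 between its two carbons: how long each contact is, and how much bond order each one holds, at the top of the profile. The calculation gives that at 66% of the stretch of the path in which the bonds change the electronic energy at B3LYP-D3(BJ)/def2-SVP in the gas phase is 12.8 kcal/mol above the minimum at the reactant end of the path, with C4-H3 at 1.61 Å (bond order 0.37), C3-H3 at 1.33 Å (0.55). As for the location of the saddle point, the transition state comes at 66% of the stretch of the path in which the bonds change.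

That height deserves a check. Does the number depend on the method? For the climb the calculation gives a 12.8 kcal/mol barrier in electronic energy above the minimum at the reactant end of the path at B3LYP-D3(BJ)/def2-SVP in the gas phase. A single-point energy on the same geometry gives a 10.8 kcal/mol barrier in electronic energy above the minimum at the reactant end of the path at ωB97M-V/def2-TZVP//B3LYP-D3(BJ)/def2-SVP in the gas phase.

Next, the sequence. A sceptic asks for a measure taken over the whole path, one bond set against the other. By that measure, along the path C3-H3 and C4-H3 change together. Each bond also has its own midpoint: C3-H3 reaches half of its change at 69% of the stretch of the path in which the bonds change, and C4-H3 reaches half of its change at 70% of that stretch.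

What remains is the far end. There the question is whether H3 has left C3 for good, what its bond to C4 has become, and where the energy stands relative to the start. The calculation gives that at 100% of the stretch of the path in which the bonds change the electronic energy at B3LYP-D3(BJ)/def2-SVP in the gas phase is -14.9 kcal/mol above the minimum at the reactant end of the path, with C4-H3 at 1.11 Å (bond order 0.89), C3-H3 at 2.09 Å (0.05).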